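Let us start with what both reactions share, and we draw the first of them on the board: `C/[C:1](=[N:8]\C1CC1)[N-:6][N+:9]#[C:7]c1ccccc1Cl>>C[c:1]1[n:8](C2CC2)[c:7](-c2ccccc2Cl)[n:9][n:6]1`. Both carry a methyl group on C1 and a cyclopropyl group on N8, and both run through the same chain of atoms, from N8 over C1, N6 and N9 to C7. One new bond is drawn, C7-N8, and it closes the ring. The product carries a five-membered ring.

Now we write the second reactant beside the first: `CC(=O)OC[C:7]#[N+:9][N-:6]/[C:1](C)=[N:8]/C1CC1`. The one change is the group on C7: 2-chlorophenyl in one member, acetoxymethyl in the other. C7 is one end of the new bond, so the varied group stands right on an atom that gains a bond, and not somewhere further off.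

That leaves us with three open questions. What does this swap do to the barrier? What does it do, at the transition state, to the bond that closes the ring? And where does each step end?

We take the barrier to begin with. Unless something else is named, barriers are counted from the reactant at its lowest located minimum and given in electronic energy, in the gas phase, at ωB97M-V/def2-TZVP//B3LYP-D3(BJ)/def2-SVP. Setting the two members side by side, from the 2-chlorophenyl member to the acetoxymethyl member the barrier in electronic energy above the reactant at its lowest located minimum at ωB97M-V/def2-TZVP//B3LYP-D3(BJ)/def2-SVP in the gas phase goes down by 1.6 kcal/mol, from 4.8 kcal/mol to 3.2 kcal/mol.

Next we look at each transition state, and we ask about C7-N8, the bond with the varied group on one end. Bond orders are Wiberg bond orders in the IAO basis, at B3LYP-D3(BJ)/def2-SVP. How far has this bond come in each member? The share of its change in bond order that C7-N8 has made at the transition state of the 2-chlorophenyl member, 14%, and that at the transition state of the acetoxymethyl member, 12%, are about the same. And how long is it there? In the optimised structures, C7-N8 at the transition state of the acetoxymethyl member, 2.47 Å, is longer than that bond at the transition state of the 2-chlorophenyl member, 2.41 Å. As for the place on the path, the transition state is early in both members.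

In the same step the drawing moves other bonds as well: N6-C1 gains double-bond character, C7-N9 drops from a triple to a double bond, and C1-N8 drops to a single bond. We follow both members on to the ring itself.

Where does each step end? The reaction energy in electronic energy between the reactant and the product, each at its lowest located minimum at ωB97M-V/def2-TZVP//B3LYP-D3(BJ)/def2-SVP in the gas phase for the acetoxymethyl member, -65.7 kcal/mol, is lower than that for the 2-chlorophenyl member, -62.9 kcal/mol.

We close by going back to the barriers, now taken from the level used for the geometries: the barrier in electronic energy above the reactant at its lowest located minimum at B3LYP-D3(BJ)/def2-SVP in the gas phase for the 2-chlorophenyl member, 5.9 kcal/mol, is higher than that for the acetoxymethyl member, 4.5 kcal/mol.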